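`CC[C:1]#[N+:6][CH2-:4].CC[C:5]#[C:3]C>>CC[C:1]1=[N:6][CH2:4][C:5](CC)=[C:3]1C`

`CC[C:1]#[N+:6][CH2-:4].COC[C:5]#[C:3]C>>CC[C:1]1=[N:6][CH2:4][C:5](COC)=[C:3]1C`

The two reactions drawn here belong to one class: read from left to right, each is a 1,3-dipolar cycloaddition of a nitrile ylide to an alkyne.

Same in both the ethyl member and the methoxymethyl member: the nitrile ylide. It has an ethyl group on C1, C1 is triple-bonded to N6, which carries the positive charge, and N6 is joined to the methylene carbon C4, which carries the negative charge. Same too on the alkyne side: C3 and C5 share the triple bond, and C3 bears a methyl group. Two bonds form, C1-C3 and C4-C5, and the drawing has none breaking. C3-C5 drops to a double bond. The one change sits on C5, an atom that gains a bond: in the ethyl member C5 bears an ethyl group, in the methoxymethyl member a methoxymethyl group. Each group reaches C5 through a methylene carbon. The difference starts one atom out from there: a methyl carbon in the ethyl member, an ether oxygen with its own methyl in the methoxymethyl member. Each product is a five-membered ring of four carbons and one nitrogen, with one carbon-nitrogen double bond and one carbon-carbon double bond. In the ring, C1 keeps its ethyl group, C3 its methyl group, C4 is a methylene, and C5 carries the varied group.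

For either member a barrier is the height above the separated molecules; which barrier is the lower is said only for gaps over 1.0 kcal/mol; the kind of energy and the medium stay the same throughout: electronic energy, in the gas phase; the energies at both levels rest on the geometries optimised at B3LYP-D3(BJ)/def2-SVP.

The ethyl member's barrier stands at 12.0 kcal/mol and the methoxymethyl member's at 9.2 kcal/mol at M06-2X/def2-TZVP; between the two lies a gap of 2.8 kcal/mol, the methoxymethyl member being the lower.

The barriers at ωB97M-V/def2-TZVP are 11.2 kcal/mol for the ethyl member and 8.6 kcal/mol for the methoxymethyl member: the two lie 2.6 kcal/mol apart, and the methoxymethyl member has the lower barrier.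

The barriers move by -0.8 kcal/mol for the ethyl member and by -0.6 kcal/mol for the methoxymethyl member between M06-2X/def2-TZVP and ωB97M-V/def2-TZVP; taken as the methoxymethyl member's barrier less the ethyl member's, the gap is -2.8 kcal/mol at M06-2X/def2-TZVP and -2.6 kcal/mol at ωB97M-V/def2-TZVP, a move of 0.2 kcal/mol.

With 218 pairs of 239 reactions of this class counted, the same change of level moves a barrier by 0.4 kcal/mol in the median and a pair's gap by 0.2 kcal/mol, sizes without sign; eight of ten gaps move by 0.3 kcal/mol or less; of the 131 pairs whose gap is called at M06-2X/def2-TZVP, the order at ωB97M-V/def2-TZVP is the same in 126, the reverse in none and too close to call in 5; this pair is among those counted.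

As for a further pair of this class, take the gap at M06-2X/def2-TZVP as the estimate of the gap at ωB97M-V/def2-TZVP, usually to within 0.3 kcal/mol; a single barrier is another matter: its median move, 0.4 kcal/mol, is at least twice the gap's, 0.2 kcal/mol; what is counted is what the change of level does to a pair's gap, not the error of either level.

With 0.2 kcal/mol, the move of this pair's gap lies within the allowance of 0.3 kcal/mol; and the order stands: the lower barrier is the methoxymethyl member's at M06-2X/def2-TZVP and at ωB97M-V/def2-TZVP.

How often such an estimate holds was counted on some computed cases of the class; for further cases it may hold less often.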